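Let us put the step on the board: `FC(F)(F)c1cccc(-c2cnc[c:2]([N:6]=[N+:7]=[N-:8])[n:4]2)c1>>FC(F)(F)c1cccc(-c2cnc[c:2]3[n:6][n:7][n:8][n:4]23)c1`. One bond has to be made, N4-N8, between the ring nitrogen N4 and the end of the azide chain, N8. The drawing asks for no bond to be broken. C2-N6, a single bond on the left, gains double-bond character on the right.

Let us read the rest off the board. In the reactant, C2 and N4 are neighbours in a six-membered ring that holds two nitrogens, and the chain of N6, N7 and N8 hangs on C2. As drawn, N7 carries a formal plus charge and N8 a formal minus charge. On the other side of N4, the next ring carbon bears an aryl ring, and that aryl ring carries the trifluoromethyl group. On the right, a new five-membered ring shares one bond with the six-membered ring, and the product is drawn with no formal charges at all.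

As drawn, from left to right, this step is an azide-tetrazole ring closure.

What do we want to know? How high is the saddle point between these two structures, and where does the product lie relative to the azide? And how far do those two numbers differ from one level to another?

We locate the saddle point and the minima on both sides by optimisation at B3LYP-D3(BJ)/def2-SVP in gas phase. Every other level we write up is a single point on those geometries.

Unless something else is named, an energy here is an electronic energy at B3LYP-D3(BJ)/def2-SVP in the gas phase and a barrier is counted from the reactant at its lowest located minimum.

For closing the ring, the calculation gives a barrier of 21.8 kcal/mol at B3LYP-D3(BJ)/def2-SVP in the gas phase, in electronic energy, above the reactant at its lowest located minimum. Between the two ends of the step it finds a reaction energy of 4.8 kcal/mol at B3LYP-D3(BJ)/def2-SVP in the gas phase, in electronic energy, between the reactant and the product, each at its lowest located minimum.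

Now we draw a second column, for M06-2X/6-31G(d). At its head we write a barrier of 21.7 kcal/mol at M06-2X/6-31G(d)//B3LYP-D3(BJ)/def2-SVP in the gas phase, in electronic energy, above the reactant at its lowest located minimum. Under that entry goes a reaction energy of -2.1 kcal/mol at M06-2X/6-31G(d)//B3LYP-D3(BJ)/def2-SVP in the gas phase, in electronic energy, between the reactant and the product, each at its lowest located minimum. In electronic energy in the gas phase, the change from B3LYP-D3(BJ)/def2-SVP to M06-2X/6-31G(d)//B3LYP-D3(BJ)/def2-SVP moves the barrier, counted from the reactant at its lowest located minimum, by 0.1 kcal/mol: the two values count as about the same.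

Another basis set, then: the third column belongs to M06-2X/6-311+G(d,p). Here the ring closure carries a barrier of 23.0 kcal/mol at M06-2X/6-311+G(d,p)//B3LYP-D3(BJ)/def2-SVP in the gas phase, in electronic energy, above the reactant at its lowest located minimum. Beneath it we note a reaction energy of 0.4 kcal/mol at M06-2X/6-311+G(d,p)//B3LYP-D3(BJ)/def2-SVP in the gas phase, in electronic energy, between the reactant and the product, each at its lowest located minimum. In electronic energy in the gas phase, the change from B3LYP-D3(BJ)/def2-SVP to M06-2X/6-311+G(d,p)//B3LYP-D3(BJ)/def2-SVP raises the barrier, counted from the reactant at its lowest located minimum, by 1.2 kcal/mol.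

The final column is for PBE0-D3(BJ)/def2-TZVP. The same saddle point now stands at a barrier of 20.5 kcal/mol at PBE0-D3(BJ)/def2-TZVP//B3LYP-D3(BJ)/def2-SVP in the gas phase, in electronic energy, above the reactant at its lowest located minimum. For the two ends of the step we enter a reaction energy of -1.3 kcal/mol at PBE0-D3(BJ)/def2-TZVP//B3LYP-D3(BJ)/def2-SVP in the gas phase, in electronic energy, between the reactant and the product, each at its lowest located minimum. In electronic energy in the gas phase, the change from B3LYP-D3(BJ)/def2-SVP to PBE0-D3(BJ)/def2-TZVP//B3LYP-D3(BJ)/def2-SVP lowers the barrier, counted from the reactant at its lowest located minimum, by 1.3 kcal/mol.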